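`CCOC(=O)[C:6](/[CH:8]=[N:4]/C)=[N+:1]=[N-:3]`

In the reaction as drawn, the ester group sits on C6, next to the imine carbon C8, and a methyl group sits on the imine nitrogen N4: `CCOC(=O)[C:6](/[CH:8]=[N:4]/C)=[N+:1]=[N-:3]>>CCOC(=O)[c:6]1[cH:8][n:4](C)[n:3][n:1]1`. As drawn, from left to right, this step is a ring closure of an alpha-diazoimine to a 1,2,3-triazole. The reactant is a single open-chain molecule in which C6 belongs to a diazo unit and C8 to an imine. Within the diazo unit, N1 is the inner nitrogen and bears the formal positive charge, while the terminal N3 bears the formal negative charge and carries no group. C8 bears one hydrogen, and the double bond from C8 to N4 is drawn with the E configuration. The product is again a single molecule, a ring of five atoms with no formal charges. On the product side one bond is new, N4-N3, joining the imine nitrogen to the terminal nitrogen of the diazo unit and closing the ring. No bond between two atoms is gone. The ring atoms run C6, C8, N4, N3, N1 and back to C6. In a Kekulé drawing of the ring, N4-C8 and C6-N1 drop to single bonds and C8-C6 rises to a double bond. Both reaction energies are differences between the reactant and the product, each at its lowest located minimum, product side less reactant side; energies, geometries and harmonic frequencies alike come from B3LYP-D3(BJ)/def2-SVP, gas phase; the class is one in which one molecule becomes another; free energies are for ideal gases at 298.15 K, each species at 1 atm. The electronic reaction energy of this step, -17.3 kcal/mol, becomes -14.9 kcal/mol in free energy: the correction amounts to +2.4 kcal/mol. The number of molecules stays the same, so translation and nearly all rotation carry over: the entropy term alone comes to +1.1 kcal/mol; the rest of the correction, +1.3 kcal/mol, is zero-point energy and thermal enthalpy. Over all 14,077 computed steps in which one molecule becomes another, whatever their class, none larger than 26 non-hydrogen atoms, the correction has a median of 0.0 kcal/mol, and four in five lie between -1.7 kcal/mol and +2.8 kcal/mol; for a step whose class is not counted, that gives: the electronic reaction energy as it stands, margin 2.8 kcal/mol. For the 92 steps counted in this class alone the correction has a median of +3.1 kcal/mol and spans +2.3 kcal/mol to +3.7 kcal/mol in four cases of five; this step's own correction lies inside that range. The reaction energy in free energy of a further step of this class is estimated by its electronic reaction energy plus 3.1 kcal/mol, the margin being 0.8 kcal/mol, as far as that range reaches from the median; a margin here is on the correction alone, not on the reaction energy's own accuracy. On this step the coarser rule adds nothing: -17.3 kcal/mol against -14.9 kcal/mol computed, 2.4 kcal/mol apart, inside the coarser rule's margin of 2.8 kcal/mol. The class's rule, worked likewise: -17.3 kcal/mol plus 3.1 kcal/mol gives -14.2 kcal/mol, 0.7 kcal/mol from the computed -14.9 kcal/mol, inside the class's margin of 0.8 kcal/mol; on this step the class's rule is the closer of the two.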